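`[N-:1]=[N+:9]=[O:7].C[C:5](C)=[CH:3]C1CCC1`

What is the barrier of this step, and which of its several numbers should I quote?

Start with what sits on the reacting atoms. C3 and C5 are the two alkene carbons of `C[C:5](C)=[CH:3]C1CCC1`: C5 carries two methyl groups, and C3 carries one hydrogen and a cyclobutyl ring. The other partner, `[N-:1]=[N+:9]=[O:7]`, has no substituents at all, only a three-atom chain of N1, N9 and O7. Now the whole step as drawn: `[N-:1]=[N+:9]=[O:7].C[C:5](C)=[CH:3]C1CCC1>>C[C:5]1(C)[O:7][N:9]=[N:1][C@H:3]1C1CCC1`. Two new bonds form, O7-C5 and N1-C3, and a five-membered ring closes. C5-C3 drops to a single bond, and O7-N9 drops to a single bond as well.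

As drawn, from left to right, this step is a 1,3-dipolar cycloaddition of nitrous oxide to an alkene.

From the structures alone, the forecaster reasoned that nitrous oxide would be a sluggish partner. The forecaster thought that bending it into the shape needed for the new bonds would cost a great deal of energy. The forecaster judged that an alkene bearing only alkyl groups would be a weak partner too. Trading two pi bonds for two new single bonds should release energy. The forecaster argued that the stabilisation lost by nitrous oxide and the weak nitrogen-oxygen single bond would erode much of that gain.

Now for the calculation. The setting, unless another is named: electronic energy, ωB97M-V/def2-TZVP//B3LYP-D3(BJ)/def2-SVP, the gas phase, with a barrier measured from the separated molecules. Here the saddle point stands at a 27.1 kcal/mol barrier at ωB97M-V/def2-TZVP//B3LYP-D3(BJ)/def2-SVP in the gas phase, in electronic energy, above the separated molecules. The blind forecast of 30.0 kcal/mol for the barrier in electronic energy above the separated molecules at ωB97M-V/def2-TZVP//B3LYP-D3(BJ)/def2-SVP in the gas phase proved 2.9 kcal/mol too high.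

That is only the first of the numbers you can quote. Zero-point energy comes next, with a 27.9 kcal/mol barrier at ωB97M-V/def2-TZVP//B3LYP-D3(BJ)/def2-SVP in the gas phase, in electronic energy with zero-point energy, above the separated molecules. Enthalpy brings a 27.2 kcal/mol barrier at ωB97M-V/def2-TZVP//B3LYP-D3(BJ)/def2-SVP in the gas phase, in enthalpy, above the separated molecules. Free energy then gives a 39.4 kcal/mol barrier at ωB97M-V/def2-TZVP//B3LYP-D3(BJ)/def2-SVP in the gas phase, in free energy (harmonic, 1 atm), above the separated molecules. Treating the low modes after Grimme gives a 39.4 kcal/mol barrier at ωB97M-V/def2-TZVP//B3LYP-D3(BJ)/def2-SVP in the gas phase, in free energy (low modes after Grimme, 1 atm), above the separated molecules.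

The standard state of a free energy for dissolved molecules is the fixed concentration of each species at which that free energy is quoted. Changing from the pressure convention to the concentration convention gives a 37.5 kcal/mol barrier at ωB97M-V/def2-TZVP//B3LYP-D3(BJ)/def2-SVP in the gas phase, in free energy (low modes after Grimme, 1 M), above the separated molecules.

Next, ask where the count begins. A second starting point gives a 30.5 kcal/mol barrier at ωB97M-V/def2-TZVP//B3LYP-D3(BJ)/def2-SVP in the gas phase, in electronic energy, above the complex of the two partners. The same zero in free energy gives a 32.8 kcal/mol barrier at ωB97M-V/def2-TZVP//B3LYP-D3(BJ)/def2-SVP in the gas phase, in free energy (low modes after Grimme, 1 M), above the complex of the two partners.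

Finally, consider where the step leads. The path has a reaction energy of -12.0 kcal/mol at ωB97M-V/def2-TZVP//B3LYP-D3(BJ)/def2-SVP in the gas phase, in electronic energy, between the minima at the two ends of the path. The geometry level has a reaction energy of -5.1 kcal/mol at B3LYP-D3(BJ)/def2-SVP in the gas phase, in electronic energy, between the minima at the two ends of the path. The relaxed molecules give a reaction energy of -15.5 kcal/mol at ωB97M-V/def2-TZVP//B3LYP-D3(BJ)/def2-SVP in the gas phase, in electronic energy, between the separate, relaxed molecules of the two sides. The blind forecast of -15.0 kcal/mol for the reaction energy in electronic energy between the separate, relaxed molecules of the two sides at ωB97M-V/def2-TZVP//B3LYP-D3(BJ)/def2-SVP in the gas phase proved 0.5 kcal/mol too high, which counts as a hit.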